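Look first at what sits on the reacting atoms. In `C[C:8]#[C:7]C1OCCO1`, C8 carries a methyl group and C7 carries a five-membered ring with two oxygen atoms. In `[CH:2]#[N+:3][CH2-:5]`, C2 bears one hydrogen, C5 is a methylene end with a formal negative charge, and N3 between them has a formal positive charge. Here is the step as drawn: `[CH:2]#[N+:3][CH2-:5].C[C:8]#[C:7]C1OCCO1>>C[C:8]1=[C:7](C2OCCO2)[CH2:5][N:3]=[CH:2]1`. As drawn, from left to right, this step is a 1,3-dipolar cycloaddition of a nitrile ylide to an alkyne. Which bonds must form? There are two, C2-C8 and C5-C7. The product is a five-membered ring with one nitrogen atom in it.

What would you expect of the barrier from these structures alone? The forecaster reasoned that a nitrile ylide should add quickly to almost any unsaturated bond. The forecaster reasoned that the groups on both ends of the triple bond should raise the barrier above that of a terminal alkyne. Bending the linear triple bond and the linear dipole would add some cost as well.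

And the energy of the whole step? The forecaster reasoned that giving up a pi bond of the alkyne and the charge separation of the ylide for two carbon-carbon sigma bonds should release energy. It thought the product ring would bring no extra gain of its own.

Now to the calculation. The level is ωB97M-V/def2-TZVP//B3LYP-D3(BJ)/def2-SVP in the gas phase and the energies are given in electronic energy, unless something else is named; a barrier is counted from the complex of the two partners. How high is the saddle point? The calculation gives a 13.7 kcal/mol barrier in electronic energy above the complex of the two partners at ωB97M-V/def2-TZVP//B3LYP-D3(BJ)/def2-SVP in the gas phase. The blind forecast of 9.0 kcal/mol for the barrier in electronic energy above the complex of the two partners at ωB97M-V/def2-TZVP//B3LYP-D3(BJ)/def2-SVP in the gas phase lies 4.7 kcal/mol under the calculated value.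

Now walk through the other kinds of energy. Next in line stands a 13.9 kcal/mol barrier in electronic energy with zero-point energy above the complex of the two partners at ωB97M-V/def2-TZVP//B3LYP-D3(BJ)/def2-SVP in the gas phase. Then you meet a 13.0 kcal/mol barrier in enthalpy above the complex of the two partners at ωB97M-V/def2-TZVP//B3LYP-D3(BJ)/def2-SVP in the gas phase. The harmonic vibrations at one atmosphere yield a 16.4 kcal/mol barrier in free energy (harmonic, 1 atm) above the complex of the two partners at ωB97M-V/def2-TZVP//B3LYP-D3(BJ)/def2-SVP in the gas phase.

What are low modes after Grimme? Each vibration's entropy is placed between that of a harmonic oscillator and that of a free rotor, the softer the vibration the closer to the rotor, while zero-point energy and enthalpy stay harmonic. That treatment yields a 15.4 kcal/mol barrier in free energy (low modes after Grimme, 1 atm) above the complex of the two partners at ωB97M-V/def2-TZVP//B3LYP-D3(BJ)/def2-SVP in the gas phase. Now change the standard state. You then read a 15.4 kcal/mol barrier in free energy (low modes after Grimme, 1 M) above the complex of the two partners at ωB97M-V/def2-TZVP//B3LYP-D3(BJ)/def2-SVP in the gas phase. The harmonic counterpart is a 16.4 kcal/mol barrier in free energy (harmonic, 1 M) above the complex of the two partners at ωB97M-V/def2-TZVP//B3LYP-D3(BJ)/def2-SVP in the gas phase.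

Where does the step lead? The path ends with a reaction energy in electronic energy between the minima at the two ends of the path at B3LYP-D3(BJ)/def2-SVP in the gas phase that comes to -85.5 kcal/mol. The calculation also reaches a reaction energy in electronic energy between the minima at the two ends of the path at ωB97M-V/def2-TZVP//B3LYP-D3(BJ)/def2-SVP in the gas phase that comes to -90.2 kcal/mol. The blind forecast of -65.0 kcal/mol for the reaction energy in electronic energy between the minima at the two ends of the path at ωB97M-V/def2-TZVP//B3LYP-D3(BJ)/def2-SVP in the gas phase lies 25.2 kcal/mol over the calculated value.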